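`COC(=O)C[C:2]#[N+:6][S-:8].C/[CH:7]=[CH:3]/C=O>>COC(=O)C[C:2]1=[N:6][S:8][C@@H:7](C)[C@@H:3]1C=O`

`COC(=O)C[C:2]#[N+:6][S-:8].CS/[CH:3]=[CH:7]/C>>COC(=O)C[C:2]1=[N:6][S:8][C@@H:7](C)[C@@H:3]1SC`

One class holds both reactions shown: taken from left to right as drawn, either one is a 1,3-dipolar cycloaddition of a nitrile sulfide to an alkene.

The formyl member and the methylthio member differ at one place: the formyl member has a formyl group on C3, the methylthio member a methylthio group, bonded through its sulfur. On the left-hand side of each stand two separate molecules. One is the same nitrile sulfide in both members, a chain of C2, N6 and S8, with a positive formal charge on N6, a negative one on S8, and on C2 a methylene group carrying the methyl ester. The other is an alkene with a double bond C3-C7 and a methyl group on C7. On the right-hand side of each stands one molecule, with a five-membered ring and no formal charges. For both members the same bonds differ between the two sides. C2-C3 and S8-C7 are the two new bonds, and they close the ring. No link between two atoms is gone: C2-N6 is triple on the left and double on the right, and C3-C7 drops to a single bond. The changed group stands directly on C3 on both sides, an atom whose bonds change: on an alkene carbon at the left, on the ring carbon next to C2 and C7 at the right.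

Both reaction energies are defined alike: the difference between the separate, relaxed molecules of the two sides, with the left-hand side subtracted; a difference of 1.0 kcal/mol or less is too close to call; above that, the lower reaction energy is the more negative or less positive one; reactants and products keep the structures optimised at B3LYP-D3(BJ)/def2-SVP, at whichever level their energy is computed; the reaction energies compared are electronic ones, for the gas phase.

The formyl member's reaction energy at B3LYP-D3(BJ)/def2-SVP amounts to -43.1 kcal/mol, the methylthio member's to -49.5 kcal/mol: a difference of 6.4 kcal/mol, and the methylthio member lies lower.

The reaction energies at B3LYP-D3(BJ)/def2-TZVP are -38.4 kcal/mol (the formyl member) and -44.9 kcal/mol (the methylthio member); the two differ by 6.5 kcal/mol, with the methylthio member the lower.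

The difference, the methylthio member's reaction energy less the formyl member's, is itself a reaction energy: that of a formal exchange, the methylthio member's reaction run forwards and the formyl member's run backwards.

From B3LYP-D3(BJ)/def2-SVP to B3LYP-D3(BJ)/def2-TZVP, +4.7 kcal/mol is the shift of the formyl member's reaction energy and +4.6 kcal/mol that of the methylthio member's; that takes the difference from -6.4 kcal/mol to -6.5 kcal/mol: a change of 0.1 kcal/mol.

For this class the count runs over 1,143 pairs, which draw on 638 reactions: by size, reaction energies shift by 3.6 kcal/mol in the median and differences change by 0.5 kcal/mol; eight in ten differences change by no more than 1.1 kcal/mol; for the 887 pairs that can be ranked at B3LYP-D3(BJ)/def2-SVP, the ranking at B3LYP-D3(BJ)/def2-TZVP is the same in 827, reversed in none and too close to call in 60; the pairs counted for the class include this pair.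

If a further pair from the class is to be judged, the difference at B3LYP-D3(BJ)/def2-SVP is kept as the estimate at B3LYP-D3(BJ)/def2-TZVP, with 1.1 kcal/mol either way covering eight cases out of ten; of the 887 ranked pairs the ranking survives in 827; one reaction energy alone shifts by 3.6 kcal/mol in the median, at least double the 0.5 kcal/mol of a difference; agreement between the two settings is counted; the accuracy of either level is a separate matter.

This pair: a change of 0.1 kcal/mol in the difference, within the 1.1 kcal/mol that covers eight pairs in ten; at B3LYP-D3(BJ)/def2-SVP as at B3LYP-D3(BJ)/def2-TZVP, the lower reaction energy belongs to the methylthio member.

How often such an estimate holds was counted on some computed cases of the class; for further cases it may hold less often.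

On the same geometries the more reliable ωB97M-V/def2-TZVP gives reaction energies of -50.3 kcal/mol for the formyl member and -55.6 kcal/mol for the methylthio member.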